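The ring of `CC(C)O[C:6]1=[C:5](C)[CH2:1][S@:7](=O)[O:9][CH2:8]1` holds six atoms: C1, C5, C6, C8, O9 and S7. C6 carries an isopropoxy group through its oxygen, C5 carries a methyl group, and a carbon-carbon double bond joins these two substituted carbons. Each of them has a methylene neighbour in the ring: C1 is bonded to C5, and C8 is bonded to C6. C1 is bonded directly to the sulfur S7, whereas C8 is bonded to the ring oxygen O9, which is in turn bonded to S7. S7 also carries a second oxygen, doubly bonded and outside the ring, and it is a stereocentre as drawn.

The step as drawn is `CC(C)O[C:6]1=[C:5](C)[CH2:1][S@:7](=O)[O:9][CH2:8]1>>CC(C)O[C:6]([C:5](C)=[CH2:1])=[CH2:8].O=[S:7]=[O:9]`. The step drawn here, read from left to right, is a retro-hetero-Diels-Alder loss of sulfur dioxide from a sultine to a diene. Two bonds break, C1-S7 and C8-O9. S7 leaves with O9 and its other oxygen as sulfur dioxide, `O=[S:7]=[O:9]`. The carbon chain remains as the diene `[CH2:1]=[C:5](C)[C:6](=[CH2:8])OC(C)C`, which still carries the isopropoxy group on C6 and the methyl group on C5. In the drawing, C1-C5 and C6-C8 rise to double bonds, C5-C6 drops to a single bond and O9-S7 rises to a double bond. At the transition state the reacting atoms form a ring of six atoms, with exo shape. Open are the place of the transition state on the path, its height, and the timing of the two breaking bonds.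

Unless the sentence names something else, read every energy as electronic energy at B3LYP-D3(BJ)/def2-SVP in the gas phase and every barrier as measured from the minimum at the reactant end of the path. Throughout, by bond order is meant the Wiberg bond order in the IAO basis, by charge the IAO charge. The bonds to watch are C1-S7 and C8-O9. 3% of the way along the stretch of the path in which the bonds change, the electronic energy at B3LYP-D3(BJ)/def2-SVP in the gas phase lies 4.5 kcal/mol above the minimum at the reactant end of the path; C1-S7 measures 2.02 Å (bond order 0.73), C8-O9 measures 1.46 Å (0.90). Where on the path does the transition state lie? The transition state is reached at 38% of the stretch of the path in which the bonds change. How far have the bond changes come there? Judged by how far the bond changes have come at the transition state, 51% on average (under 40% early, over 60% late), the transition state is central; the per cent of the stretch says where it lies on the way, which is another measure. How high does the path climb there? The computed path has a barrier of 18.5 kcal/mol above the minimum at the reactant end of the path, in electronic energy at B3LYP-D3(BJ)/def2-SVP in the gas phase. Beside it stands a barrier of 24.6 kcal/mol above the minimum at the reactant end of the path, in electronic energy at ωB97M-V/def2-TZVP//B3LYP-D3(BJ)/def2-SVP in the gas phase. The path runs in one stage.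

Beyond the transition state, the bonds to look at are again C1-S7 and C8-O9. 73% of the way along the stretch of the path in which the bonds change, the electronic energy at B3LYP-D3(BJ)/def2-SVP in the gas phase lies 10.6 kcal/mol above the minimum at the reactant end of the path; C1-S7 measures 2.56 Å (bond order 0.17), C8-O9 measures 2.40 Å (0.09). The point at 73% of that stretch is not the path's end: its energy stands 7.4 kcal/mol above the minimum at the product end of the path. For the whole step the calculation gives a reaction energy that comes to 3.2 kcal/mol between the minima at the two ends of the path, in electronic energy at B3LYP-D3(BJ)/def2-SVP in the gas phase. Do C8-O9 and C1-S7 change together or one after the other? Along the path C8-O9 and C1-S7 change together. The def2-SVP basis is too small for the bonds of oxidised sulfur. On the same geometries the more reliable ωB97M-V/def2-TZVP gives this step a reaction energy of +0.7 kcal/mol.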